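The drawn structures come first: `O=C(OC)[C@H](CO)NC([C@H](CC(C)C)NC(c1ccc(cc1)-[c:4]1[n:7][n:9][c:2]([n:5][n:11]1)C)=O)=O.C1C[CH:8]=[CH:1]1>>[N:9]1[C@@:2]2([C@@H:8]3[C@H:1]([C@@:4](c4ccc(cc4)C(=O)N[C@H](C(=O)N[C@H](C(=O)OC)CO)CC(C)C)([N:11]=[N:5]2)[N:7]=1)CC3)C`. The substrate carries a six-membered ring with four nitrogen atoms and two carbon atoms. Those carbons are C2, which bears a methyl group, and C4, which bears a benzene ring with an amide chain. The cyclobutene is a four-membered ring with one double bond, between C1 and C8. In the product C4 is bonded to C1 and C2 to C8, so two bonds form. C1-C8 drops to a single bond. N11-N5 and N9-N7 rise to double bonds, and C4-N11, C4-N7, N5-C2 and C2-N9 drop to single bonds. Read left to right, the step is a cycloaddition of an alkene to a tetrazine, as far as the bicycle that still holds nitrogen.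

The forecaster was shown the structures, the changing bonds, the method and what was asked, and no number. The forecaster reasoned that the tetrazine ring should offer a low-lying acceptor orbital to the alkene. It thought that the pinched-back ring carbons of the cyclobutene should make distortion cost less. The alkyl ring substituents were expected to raise the donor orbital a little. The aryl group was expected to help slightly, and the methyl group should hurt slightly. The forecaster expected dispersion attraction between the partners to offset much of the distortion penalty. The forecaster inferred a figure for the barrier from these points.

For the geometry, the forecaster pictured an early transition state with both forming bonds long. It reasoned that C4 should be the more electrophilic terminus, and that the aryl group could stabilize developing charge there. C4-C1 should then be the shorter of the two forming bonds. The forecaster judged the methyl-bearing C2 less electrophilic, so that C2-C8 should be the longer.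

Both geometries and energies are those of a neural network potential, OrbMol v2. The potential approximates ωB97M-V with def2-TZVPD. Geometries and energies both include a correction from a small network trained on like steps at the potential's target DFT level. The zero is the separated molecules, with gas-phase electronic energy. The balance of the step is a reaction energy of -29.7 kcal/mol between the separated, relaxed molecules of both sides. The computed step carries a barrier that comes to 8.6 kcal/mol. The blind forecast of 9.0 kcal/mol for the barrier lies 0.4 kcal/mol over the calculated value. The barrier comes from a single starting conformer.

The structure of the saddle point comes next, bond by bond. GFN2-xTB provided both the charges and the Wiberg bond orders. The alkene bond of the cyclobutene shows a bond order of 1.52 for C1-C8 at the saddle. Around the tetrazine ring, the two carbon-nitrogen bonds at C4 show a bond order of 1.24 for C4-N11 and a bond order of 1.22 for C4-N7. The two at C2 show a bond order of 1.23 for N5-C2 and a bond order of 1.22 for C2-N9. The two nitrogen-nitrogen bonds of the ring show a bond order of 1.54 for N11-N5 and a bond order of 1.55 for N9-N7. The two new bonds carry a bond order of 0.28 for C4-C1 and a bond order of 0.32 for C2-C8.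

Now the lengths of the new bonds, beginning at the aryl-bearing carbon. The optimised saddle point has a C4-C1 separation of 2.17 Å. The guess of 2.21 Å for C4-C1 is 0.04 Å longer than the calculated value. The product structure has C4-C1 at 1.55 Å at the path's product end and C2-C8 measuring 1.54 Å at the product end. At the methyl-bearing carbon, the saddle point has C2-C8 of length 2.12 Å at the saddle point. The guess of 2.28 Å for C2-C8 is 0.16 Å longer than the calculated value.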